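`[CH3:5][CH2:3][OH:6].N[CH:7]=[O:2]`

Six atoms make up the ring at the saddle point of this step: H5, C5, C3, O6, C7 and O2. Every bond of that ring changes. What has to be known about the two molecules that enter? One is `[CH3:5][CH2:3][OH:6]`, in which O6 is bonded to C3 and H5 to C5. The other is `N[CH:7]=[O:2]`, in which C7 carries a nitrogen and is double-bonded to O2.

Which changes can be read off the drawings? O6-C7 forms, and so does H5-O2. C5-H5 breaks, and so does C3-O6. C7-O2 drops to a single bond, and C3-C5 rises to a double bond. The products are `C=C` and `N[CH:7]([OH:2])[OH:6]`, and in the second of these C7 carries both oxygens, O2 and O6.

A barrier for this step is always a barrier at some level, so the sceptic's opening question is where the structures come from. The saddle point and the minima on both sides were optimised at B3LYP-D3(BJ)/def2-SVP, and every other level here is a single point on those geometries. One convention has to be fixed before any energy is quoted. The level is B3LYP-D3(BJ)/def2-SVP in the gas phase and the energies are given in electronic energy, unless something else is named; a barrier is counted from the separated molecules.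

Three questions are open. What does the dispersion term of the geometry's own level do to the barrier? What does going to M06-2X/def2-TZVP do to it? And what does going to ωB97M-V/def2-TZVP do?

Take the dispersion term to begin with. In the calculation, at B3LYP-D3(BJ)/def2-SVP, in electronic energy, the D3(BJ) dispersion term lowers the barrier, counted from the separated molecules, by 4.2 kcal/mol.

The next change replaces both the functional and the basis set. Here, in electronic energy in the gas phase, the change from B3LYP-D3(BJ)/def2-SVP to M06-2X/def2-TZVP//B3LYP-D3(BJ)/def2-SVP raises the barrier, counted from the separated molecules, by 6.6 kcal/mol.

One level remains to be checked in the same way. For that one, in electronic energy in the gas phase, the change from B3LYP-D3(BJ)/def2-SVP to ωB97M-V/def2-TZVP//B3LYP-D3(BJ)/def2-SVP raises the barrier, counted from the separated molecules, by 5.4 kcal/mol.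

A shift is a difference, and a careful reader still has to ask for the barriers themselves. How high is the saddle point at each level? Keeping the structures of the saddle point and of the minima on both sides as B3LYP-D3(BJ)/def2-SVP gave them, the barrier in electronic energy above the separated molecules in the gas phase is 58.2 kcal/mol at B3LYP-D3(BJ)/def2-SVP, 62.4 kcal/mol at B3LYP/def2-SVP, 64.8 kcal/mol at M06-2X/def2-TZVP and 63.6 kcal/mol at ωB97M-V/def2-TZVP.

The same scrutiny belongs to the two ends of the step. How far apart in energy do the two sides lie, level by level? The geometry's own level comes out with a 22.0 kcal/mol reaction energy in electronic energy between the separate, relaxed molecules of the two sides at B3LYP-D3(BJ)/def2-SVP in the gas phase. Beside it stands a 22.3 kcal/mol reaction energy in electronic energy between the separate, relaxed molecules of the two sides at B3LYP/def2-SVP//B3LYP-D3(BJ)/def2-SVP in the gas phase. The next entry is a 17.0 kcal/mol reaction energy in electronic energy between the separate, relaxed molecules of the two sides at M06-2X/def2-TZVP//B3LYP-D3(BJ)/def2-SVP in the gas phase. The last is an 18.0 kcal/mol reaction energy in electronic energy between the separate, relaxed molecules of the two sides at ωB97M-V/def2-TZVP//B3LYP-D3(BJ)/def2-SVP in the gas phase.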